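I start with the bonds in `CS[C:7](=[S:8])[O:1][c:2]1ccc(C2OCCO2)cc1>>CS[C:7]([S:8][c:2]1ccc(C2OCCO2)cc1)=[O:1]`: C2-S8 has to form and C2-O1 has to break. The step drawn here, read from left to right, is a 1,3 shift of an aryl group from oxygen to sulfur in O-aryl thiono compounds. The drawing changes two further bonds. O1-C7 rises to a double bond. C7-S8 drops to a single bond. That gives me my reacting atoms: C2, O1, C7 and S8.

Now the neighbours. C2 is a carbon of the benzene ring. It carries O1 on the left of the arrow and S8 on the right. Opposite C2 on that ring sits a five-membered ring holding two oxygens. C7 also carries a sulfur with a methyl group, on both sides of the arrow. Neither group changes a bond in the drawing.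

I write down what is open. With C2 between O1 and S8, how long are the two bonds? How far has each come? Does S8 give up charge, and does O1 take it up? How high is the climb, and where does the step end?

Lengths come next. The optimised structure at the saddle point has 2.32 Å for C2-S8 and 1.87 Å for C2-O1 at the transition state. For scale I need the ends of the path, and they give C2-O1 measuring 1.40 Å at the reactant end of the path and C2-S8 measuring 1.78 Å at the product end of the path. Which bond carries the motion across the saddle? The calculation assigns the saddle a single imaginary frequency of 565i cm-1. Of the stretching of the two forming and breaking bonds in the imaginary mode, C2-O1 makes up 73%.

Lengths alone leave progress open, so I turn to electrons. By bond order is meant the Wiberg bond order in the IAO basis, by charge the IAO charge, at B3LYP-D3(BJ)/def2-SVP. At the saddle point I read a bond order of 0.52 for C2-S8 at the transition state and a bond order of 0.42 for C2-O1. The other two bonds stand at a bond order of 1.43 for O1-C7 and a bond order of 1.32 for C7-S8. How far has each drawn bond come? C2-S8 has made 51% of its change in bond order, and C2-O1 has made 56% of its change in bond order. At the transition state, C2-O1 and C2-S8 are about equally far along. Where on the path am I, then? This is a central transition state. And the shape of the path? Along the path the bonds change in one stage.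

Now the charge question. I begin at the reactant, with S8 with a charge of -0.16 e at the reactant end of the path and O1 with a charge of -0.29 e. The saddle point has S8 with a charge of -0.05 e at the transition state and O1 with a charge of -0.37 e. For the migrating carbon I set C2 with a charge of 0.19 e at the reactant end of the path beside C2 with a charge of 0.16 e at the transition state.

That leaves the energies. Here the level is ωB97X-D/def2-TZVP//B3LYP-D3(BJ)/def2-SVP in the gas phase, energies are told in electronic energy and a barrier is measured from the reactant at its lowest located minimum, save where something else is named. How high is the climb? The calculation gives a barrier that comes to 42.6 kcal/mol in electronic energy above the reactant at its lowest located minimum at ωB97X-D/def2-TZVP//B3LYP-D3(BJ)/def2-SVP in the gas phase. Where does the step end? The path closes with a reaction energy of -15.2 kcal/mol in electronic energy between the reactant and the product, each at its lowest located minimum at ωB97X-D/def2-TZVP//B3LYP-D3(BJ)/def2-SVP in the gas phase.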